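`C[CH:3]([N:5]=[O:6])[C:2](=O)O>>C/[CH:3]=[N+:5](\[O-:6])[C:2](=O)O`

Of the atoms in the nitroso group, the carboxylic acid group and the carbon that joins them, whose charge changes most on the way to the transition state?

The starting molecule is a propanoic acid that bears a nitroso group on the carbon next to the acid group. In the product the acid group sits on nitrogen, and that nitrogen is drawn with a double bond to carbon and a single bond to a negatively charged oxygen. C2-N5 forms and C3-C2 breaks.

In e, and in the order reactant end of the path, transition state, product end, the labelled atoms bear these IAO charges, at B3LYP-D3(BJ)/def2-SVP: O6 -0.20, -0.39, -0.46; N5 0.07, 0.07, 0.22; C2 0.52, 0.54, 0.58; C3 -0.10, -0.03, -0.11.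

O6 is the oxygen of the nitroso group, bonded to N5 alone and drawn neutral in the starting molecule and with a formal negative charge in the product. In the calculation, on the way to the transition state O6 has become more negative by 0.19 e: the largest such shift among the labelled atoms.

The Wiberg bond orders (IAO basis, at B3LYP-D3(BJ)/def2-SVP) of the bonds that change, again at the reactant end of the path, the transition state and the product end: C2-N5 0.01, 0.43, 0.83; C3-C2 0.91, 0.37, 0.01; N5-O6 1.92, 1.50, 1.32; C3-N5 0.97, 1.24, 1.49.

The carboxyl carbon C2 is the atom that changes its partner, from the methyl-bearing carbon C3 to the neighbouring nitrogen N5, and these three atoms make up the ring of the transition state, with O6 outside it.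

Over the bonds that form or break (C2-N5 and C3-C2), and not over those that only change their order, the synchronicity at the transition state comes to 0.92; at 1 all of them would have gone through the same share of their change in bond order.

For this migration of the acid group from carbon to nitrogen the computed path has a 43.5 kcal/mol barrier in electronic energy above the minimum at the reactant end of the path at ωB97M-V/def2-TZVP//B3LYP-D3(BJ)/def2-SVP in the gas phase.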